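Let us start with what we can draw. On one side of the board stands the ketene `O=[C:6]=[CH:4]F`, on the other the aldehyde `[O:8]=[CH:3]c1ccccc1Cl`. C6 is the central ketene carbon, and C4 beside it carries one hydrogen and the halogen. C3 is the aldehyde carbon, with O8 double-bonded to it and the aryl ring, with its ortho chlorine, attached to it. Drawn out, C4-C3 forms and C6-O8 forms, while C4-C6 drops to a single bond and C3-O8 drops to a single bond. The product `O=C1O[C@@H](c2ccccc2Cl)[C@@H]1F` carries a ring of four atoms.

Now we make our one change. We rub out the fluorine and write chlorine, which gives us `O=[C:6]=[CH:4]Cl` and the product `O=[C:6]1[O:8][C@H:3](c2ccccc2Cl)[C@H:4]1Cl`. The varied group sits directly on C4, an atom that gains a bond, and the aldehyde stays the same.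

What would one expect from these structures? The forecaster pictured negative charge building up on C4 in the transition state. It reasoned that the lone pairs of fluorine would repel that charge. The forecaster thought that chlorine would accommodate it through its polarizability. The forecaster concluded that this polarizability would outweigh the inductive pull of fluorine, and that the chloro member would have the lower barrier by a definite gap.

What follows is electronic energy at ωB97M-V/def2-TZVP on geometries from B3LYP-D3(BJ)/def2-SVP in the gas phase wherever nothing else is named, with each barrier counted from the separated molecules. The blind forecast that the chloro member would have the lower barrier does not hold: the barrier in electronic energy above the separated molecules at ωB97M-V/def2-TZVP//B3LYP-D3(BJ)/def2-SVP in the gas phase for the fluoro member, 10.0 kcal/mol, is lower than that for the chloro member, 15.1 kcal/mol. As to the size of the gap, the blind forecast of 1.5 kcal/mol for the gap by which the chloro member would lie below the other, both barriers taken in electronic energy above the separated molecules at ωB97M-V/def2-TZVP//B3LYP-D3(BJ)/def2-SVP in the gas phase, came out 6.6 kcal/mol too large. Writing both barriers on the board, we note that the barrier in electronic energy above the separated molecules at ωB97M-V/def2-TZVP//B3LYP-D3(BJ)/def2-SVP in the gas phase of the chloro member lies 5.1 kcal/mol above that of the fluoro member.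

Now we look at each transition state, and we need one convention: the bond orders are of Wiberg's kind, in the IAO basis, at B3LYP-D3(BJ)/def2-SVP. The transition state is early in both members. The halogen sits on C4, and the bond to ask about next is the one that C4 takes up. In the calculation, the share of its change in bond order that C4-C3 has made at the transition state of the fluoro member, 17%, and that at the transition state of the chloro member, 19%, are about the same. We move over to the other new bond, between the central ketene carbon and the aldehyde oxygen. Here the share of its change in bond order that C6-O8 has made at the transition state of the fluoro member, 40%, is smaller than that at the transition state of the chloro member, 53%. Within the chloro member alone, at the transition state of the chloro member, C6-O8 is further along than C4-C3. Stepping back to the pair of new bonds, the mean share of their change in bond order that the two forming bonds have made at the transition state of the chloro member, 36%, is larger than that at the transition state of the fluoro member, 29%.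

How evenly do the two bonds change? The synchronicity at the transition state of the fluoro member, 0.60, is larger than that at the transition state of the chloro member, 0.54. And where does each member end up? The reaction energy in electronic energy between the separate, relaxed molecules of the two sides at ωB97M-V/def2-TZVP//B3LYP-D3(BJ)/def2-SVP in the gas phase for the fluoro member, -44.1 kcal/mol, is lower than that for the chloro member, -37.1 kcal/mol.

Does the share of C6-O8 at the transition state go along with the barrier in this pair?

In this pair the lower barrier in electronic energy above the separated molecules at ωB97M-V/def2-TZVP//B3LYP-D3(BJ)/def2-SVP in the gas phase goes with the smaller share of its change in bond order that C6-O8 has made at the transition state.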